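Start with what sits on the reacting atoms in the drawing: `C[Se@:1](=[O:7])[C:6]1(C2CCCC2)CC[CH2:5]1>>C[Se:1][OH:7].C1CCC([C:6]2=[CH:5]CC2)C1`. The step drawn here, read from left to right, is a selenoxide syn elimination. The reactant is a cyclobutane with two groups on one ring carbon, C6: a cyclopentyl group and the selenium atom of a selenoxide, Se1. Se1 carries three groups: a methyl group, O7 through a double bond, and the ring carbon C6. The ring neighbour C5 is a methylene carbon, and one of its two hydrogens is H5. The oxygen O7 on selenium and the hydrogen H5 on carbon are the atoms that become bonded. H5-O7 forms. H5-C5 breaks. C6-Se1 breaks. C5-C6 rises to a double bond. Two molecules come out of the one. The first is a cyclobutene, with the cyclopentyl group on C6 and one hydrogen on C5. The second is a small selenium compound in which Se1 bears the methyl group and a single bond to O7, and O7 now bears the former H5. Geometries from B3LYP-D3(BJ)/def2-SVP; on them electronic energies in the gas phase, barriers from the reactant at its lowest located minimum. The barrier of this step: 18.9 kcal/mol at B3LYP/def2-SVP; 20.2 kcal/mol at B3LYP-D3(BJ)/def2-SVP; the move, +1.3 kcal/mol. The median move among 151 steps of its class computed alike is +0.8 kcal/mol; eight of ten moves range from +0.1 kcal/mol to +1.9 kcal/mol: this step lies inside that span. The class's median move, +0.8 kcal/mol, is smaller than the allowance, so it is the allowance that counts; the class's median added to the barrier at B3LYP/def2-SVP estimates the barrier at B3LYP-D3(BJ)/def2-SVP for a next step computed alike, 1.1 kcal/mol being the allowance: for eight of ten or more of the counted steps the allowance was enough. On this step itself the barrier at B3LYP/def2-SVP lies 1.3 kcal/mol from the one at B3LYP-D3(BJ)/def2-SVP; the median added brings it to 19.7 kcal/mol, 0.5 kcal/mol away: within the allowance. The 151 steps counted include this step. This step's barrier is better taken from ωB97M-V/def2-TZVP, which on the same geometries gives 28.0 kcal/mol.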